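A: In `C[SiH:6](C)[C@H:1]1[CH:8]=[CH:3][CH:2]=[C:4]1c1ncco1>>C[SiH:6](C)[C@@:4]1(c2ncco2)[CH:1]=[CH:8][CH:3]=[CH:2]1`, Si6-C4 has to form and Si6-C1 has to break.

B: And the rest of the ring?

A: C1-C8 rises to a double bond and C2-C3 rises to a double bond. C4-C2 drops to a single bond and C3-C8 drops to a single bond.

B: Where do the groups stand on the two sides?

A: On the left, C1 carries the silyl group and a hydrogen, and its ring neighbour C4 carries the oxazole ring. On the right, C4 carries both groups and C1 carries only a hydrogen. The step drawn here, read from left to right, is a [1,5]-sigmatropic shift of a silyl group around a cyclopentadiene ring.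

B: At which level was the saddle point found?

A: The saddle point and the minima on both sides were optimised at B3LYP-D3(BJ)/def2-SVP, in the gas phase. Every other level is a single point on those structures.

B: Then two questions are open. How high is the barrier at that level, and how far does the number differ at the others?

A: Unless something else is named, an energy here is an electronic energy at B3LYP-D3(BJ)/def2-SVP in the gas phase, and a barrier is counted from the reactant at its lowest located minimum. The optimised structures give an 18.1 kcal/mol barrier in electronic energy above the reactant at its lowest located minimum at B3LYP-D3(BJ)/def2-SVP in the gas phase.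

B: Now the other levels, one after another.

A: The first single point gives a 15.8 kcal/mol barrier in electronic energy above the reactant at its lowest located minimum at PBE0-D3(BJ)/def2-SVP//B3LYP-D3(BJ)/def2-SVP in the gas phase. Next comes a 17.0 kcal/mol barrier in electronic energy above the reactant at its lowest located minimum at ωB97X-D/def2-TZVP//B3LYP-D3(BJ)/def2-SVP in the gas phase. The third single point gives a 13.9 kcal/mol barrier in electronic energy above the reactant at its lowest located minimum at M06-2X/def2-TZVP//B3LYP-D3(BJ)/def2-SVP in the gas phase. The last one gives a 14.2 kcal/mol barrier in electronic energy above the reactant at its lowest located minimum at M06-2X/6-311+G(d,p)//B3LYP-D3(BJ)/def2-SVP in the gas phase.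

B: And the energy between the two sides of the step?

A: The optimised structures give a reaction energy in electronic energy between the separate, relaxed molecules of the two sides at B3LYP-D3(BJ)/def2-SVP in the gas phase that comes to 8.2 kcal/mol. The first single point brings a reaction energy in electronic energy between the separate, relaxed molecules of the two sides at PBE0-D3(BJ)/def2-SVP//B3LYP-D3(BJ)/def2-SVP in the gas phase that comes to 7.7 kcal/mol. Next comes a reaction energy in electronic energy between the separate, relaxed molecules of the two sides at ωB97X-D/def2-TZVP//B3LYP-D3(BJ)/def2-SVP in the gas phase that comes to 6.5 kcal/mol. The third brings a reaction energy in electronic energy between the separate, relaxed molecules of the two sides at M06-2X/def2-TZVP//B3LYP-D3(BJ)/def2-SVP in the gas phase that comes to 5.5 kcal/mol, and the last one brings a reaction energy in electronic energy between the separate, relaxed molecules of the two sides at M06-2X/6-311+G(d,p)//B3LYP-D3(BJ)/def2-SVP in the gas phase that comes to 5.2 kcal/mol.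

B: Take the barrier again, then, and set each level against the one that found the geometry.

A: Level by level, going from B3LYP-D3(BJ)/def2-SVP to PBE0-D3(BJ)/def2-SVP//B3LYP-D3(BJ)/def2-SVP, in electronic energy in the gas phase, lowers the barrier, counted from the reactant at its lowest located minimum, by 2.3 kcal/mol. Next, going from B3LYP-D3(BJ)/def2-SVP to ωB97X-D/def2-TZVP//B3LYP-D3(BJ)/def2-SVP, in electronic energy in the gas phase, lowers the barrier, counted from the reactant at its lowest located minimum, by 1.1 kcal/mol.

B: And the remaining two?

A: For the third, going from B3LYP-D3(BJ)/def2-SVP to M06-2X/def2-TZVP//B3LYP-D3(BJ)/def2-SVP, in electronic energy in the gas phase, lowers the barrier, counted from the reactant at its lowest located minimum, by 4.2 kcal/mol. Finally, going from B3LYP-D3(BJ)/def2-SVP to M06-2X/6-311+G(d,p)//B3LYP-D3(BJ)/def2-SVP, in electronic energy in the gas phase, lowers the barrier, counted from the reactant at its lowest located minimum, by 3.9 kcal/mol.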